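`C[C:3]#[CH:4].N=[C:5]=[O:8]`

I start with the bonds. C4-C5 forms. C3-O8 forms. Those are the two new bonds between `C[C:3]#[CH:4]` and `N=[C:5]=[O:8]`. C3-C4 is drawn triple in the alkyne and double in `[H]/N=[C:5]1/[O:8][C:3](C)=[CH:4]1`. C5-O8 is drawn double in the other reactant and single in that ring. I check the partners again. C4 is the alkyne end that bears hydrogen. C3 bears the methyl group. C5 is the central carbon between nitrogen and O8. The nitrogen keeps its double bond to C5 and stays outside the product ring, which holds C3, C4, C5 and O8 as drawn.

Now the saddle point. The reacting atoms there form a ring of four atoms. That structure and the minima on both sides were optimised at B3LYP-D3(BJ)/def2-SVP. Every other level is a single point on those same structures.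

What do I want to know? How high is the barrier? What does going to each of the two other levels do to it?

I need a convention before any energy: the level is B3LYP-D3(BJ)/def2-SVP in the gas phase and the energies are given in electronic energy, unless something else is named; a barrier is counted from the separated molecules.

I take the shifts before the barriers, and I begin with the level whose name stands closest to the geometry's own. In the calculation, set against B3LYP-D3(BJ)/def2-SVP, B3LYP/def2-SVP//B3LYP-D3(BJ)/def2-SVP raises the barrier, counted from the separated molecules, by 3.6 kcal/mol, both in electronic energy in the gas phase. Then comes the remaining level, where set against B3LYP-D3(BJ)/def2-SVP, ωB97M-V/def2-TZVP//B3LYP-D3(BJ)/def2-SVP raises the barrier, counted from the separated molecules, by 3.6 kcal/mol, both in electronic energy in the gas phase.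

Now the barriers themselves, in the same order of levels. For the geometry's own level the calculation finds a barrier in electronic energy above the separated molecules at B3LYP-D3(BJ)/def2-SVP in the gas phase that comes to 48.8 kcal/mol. The next single point yields a barrier in electronic energy above the separated molecules at B3LYP/def2-SVP//B3LYP-D3(BJ)/def2-SVP in the gas phase that comes to 52.4 kcal/mol. The remaining single point has a barrier in electronic energy above the separated molecules at ωB97M-V/def2-TZVP//B3LYP-D3(BJ)/def2-SVP in the gas phase that comes to 52.4 kcal/mol.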